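Which bonds change in the step `CC(=O)[N-:6][N+:1](C)=[CH2:9].CO[CH:8]=[CH2:4]>>CO[C@@H:8]1[CH2:9][N:1](C)[N:6](C(C)=O)[CH2:4]1`, and how high is its barrier?

In the azomethine imine `CC(=O)[N-:6][N+:1](C)=[CH2:9]`, an acetyl group sits on N6, which carries the formal negative charge. Its neighbour N1 carries the formal positive charge and a methyl group, and is double-bonded to the methylene end C9. In the alkene, methyl vinyl ether, `CO[CH:8]=[CH2:4]`, a methoxy group sits on C8, and C4 is the methylene end of the double bond.

The step drawn here, read from left to right, is a 1,3-dipolar cycloaddition of an azomethine imine to an alkene.

N1 stands in the middle of the three-atom unit, with N6 and C9 at its ends. C9-C8 forms between the methylene end of the azomethine imine and the methoxy-bearing carbon of the alkene. N6-C4 forms between the acetyl-bearing nitrogen and the methylene end of the alkene. C9-N1 drops to a single bond, and C8-C4 drops to a single bond. The product holds a new five-membered ring of C8, C9, N1, N6 and C4, with no formal charge on any atom.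

The two barriers are taken from the separated molecules; one level serves throughout, B3LYP-D3(BJ)/def2-SVP in the gas phase, for geometries and harmonic frequencies too; in this class two molecules meet at the saddle point.

The zero-point energy is the vibrational energy left at absolute zero; the saddle point's share less the starting point's is added to the electronic barrier.

In electronic energy the barrier is 11.5 kcal/mol, with zero-point energy 12.3 kcal/mol: this step's correction comes to +0.8 kcal/mol.

101 of this class's steps give a median correction of +1.5 kcal/mol; their middle four fifths span +1.2 kcal/mol to +1.7 kcal/mol; the step told here lies under that range.

To estimate a further step of this class, add 1.5 kcal/mol to its electronic barrier and expect to be within 0.3 kcal/mol, as for at least four in five counted steps.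

This step's own sum, 13.0 kcal/mol, misses the computed 12.3 kcal/mol by 0.7 kcal/mol: outside the margin.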